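Bonds to make and break in `c1cc([C:10]#[N+:9][N-:7][C:1]2=[C:3]([CH3:2])CCC2)ccn1>>c1cc(/[CH:10]=[N:9]/[N:7]=[C:1]2/CCC[C:3]2=[CH2:2])ccn1`: H2-C10 is the new bond, and H2-C2 is the one lost. As drawn, from left to right, this step is a [1,6] shift of hydrogen from a methyl group, cis to the dipole on the far carbon of the vinyl group, to the nitrile carbon of an N-vinyl nitrile imine, giving an azine. This shift is one of two rival steps of this nitrile imine, and this calculation does not show it to beat the other, ring closure to a 4H-pyrazole.

Left side first, the nitrile imine. Its dipole is the chain C10, N9, N7: the drawing puts a triple bond between C10 and N9, a positive formal charge on N9 and a negative formal charge on N7. The molecule also carries a five-membered carbocycle with one carbon-carbon double bond in it. C1 and C3 are the two ends of that double bond, with C1 attached to N7. C2 is the methyl carbon on C3, with three hydrogens, H2 among them. C10 carries a pyridine ring, joined through the ring carbon opposite the ring nitrogen, and has no hydrogen on the left side. Counting along the chain from C2 through C3, C1, N7 and N9 to C10 gives six atoms, with the two end carbons being the ones that exchange H2.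

Right side, the azine: no formal charges are drawn. C10 carries the former H2, and N9-C10 is drawn as a double bond. C1-N7 rises to a double bond. C3-C1 drops to a single bond. C2-C3 rises to a double bond, and C2 is now a methylene end with two hydrogens, attached to the carbocycle at C3.

A single level serves throughout, B3LYP-D3(BJ)/def2-SVP in the gas phase, for geometries and harmonic frequencies too; the class is one in which one molecule becomes another; for both reaction energies the reactant side's energy is taken off the product side's: a difference between the reactant and the product, each at its lowest located minimum; 298.15 K, every species an ideal gas at 1 atm; the entropy term means minus the temperature times the entropy of the product side less that of the reactant side, so lost entropy shows as a plus. The electronic reaction energy of this step, -20.7 kcal/mol, becomes -18.5 kcal/mol in free energy: the correction amounts to +2.2 kcal/mol. Of this correction +0.1 kcal/mol is zero-point energy and thermal enthalpy and +2.1 kcal/mol the entropy term. Taking every class together, over 17,607 computed steps in which one molecule becomes another, none larger than 26 non-hydrogen atoms, the corrections have their median at +0.1 kcal/mol; -1.6 kcal/mol to +3.1 kcal/mol holds four in five; where no class is known, the rule by the count of molecules adds nothing to the electronic reaction energy; keep a margin of 3.0 kcal/mol. In this class by itself 99 steps are counted: a median correction of +1.4 kcal/mol, with four in five from +0.6 kcal/mol to +2.5 kcal/mol; this step's own correction lies inside that range. To estimate the reaction energy in free energy of a further step of this class, add 1.4 kcal/mol to its electronic reaction energy and allow a margin of 1.1 kcal/mol, that range's farthest reach from its median, which covers at least four in five of the counted steps; neither margin says how accurate a reaction energy is at this level: each measures the spread of the correction; this class's margin exceeds half of its median correction (1.1 kcal/mol against 1.4 kcal/mol): four in five counted steps are corrected the same way, by anything from +0.6 kcal/mol to +2.5 kcal/mol, so the class's rule gives the sign rather than the amount. Here the rule by the count of molecules leaves -20.7 kcal/mol as it stands, and the calculation gives -18.5 kcal/mol: a gap of 2.2 kcal/mol, inside that rule's margin of 3.0 kcal/mol. By the class's rule the estimate is -20.7 kcal/mol plus 1.4 kcal/mol, or -19.3 kcal/mol: a gap of 0.8 kcal/mol to the computed -18.5 kcal/mol, inside that rule's margin of 1.1 kcal/mol; the nearer estimate is the class's. This step's electronic reaction energy is better taken from ωB97M-V/def2-TZVP, which on the same geometries gives -28.3 kcal/mol.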